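Groups first, read straight off the drawing: `C[C:7]1=[CH:3][C@H:6]2[C:9](=O)[O:5][C@@H:1]1[CH:8]=[C:10]2C(F)(F)F>>C[c:7]1[cH:3][cH:6][c:10](C(F)(F)F)[cH:8][cH:1]1.O=[C:9]=[O:5]`.

The step drawn here, read from left to right, is a retro-Diels-Alder loss of carbon dioxide from the bicyclic adduct of a 2-pyrone and an alkyne.

C1 and C6 are the two reacting ring carbons, each with one hydrogen, and they are the two stereocentres drawn in the reactant; the product side has none. C1 holds O5, the ring oxygen of the lactone, and C6 holds C9, the lactone's carbonyl carbon. The methyl group is on C7, right next to C1, and the trifluoromethyl group is on C10, right next to C6. The reactant is one bicyclic molecule with C1 and C6 as bridgeheads and three bridges between them: the C3-C7 double bond, the C10-C8 double bond and the O5-C9 lactone unit. The right side has two molecules, neither with a formal charge. One is a benzene ring with the methyl group on C7 and the trifluoromethyl group on C10, para to each other. The other is carbon dioxide, made of C9, O5 and the carbonyl oxygen. Two bonds break: C6-C9 and C1-O5. No pair of atoms gets a bond it lacked in the reactant. O5-C9 rises to a double bond. C6-C3, C6-C10, C7-C1 and C1-C8, drawn single in the reactant, gain double-bond character in the benzene ring. C3-C7 and C10-C8, drawn double in the reactant, become ring bonds of that benzene ring.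

The geometries, the harmonic frequencies and the energies all come from one level, B3LYP-D3(BJ)/def2-SVP in the gas phase; in this class one molecule becomes two; both reaction energies are taken between the separate, relaxed molecules of the two sides, the reactant side's energy being taken off the product side's.

This step's reaction energy is -47.0 kcal/mol in electronic energy and -49.4 kcal/mol with zero-point energy: a correction of -2.4 kcal/mol.

Splitting one molecule into two turns some vibrations into free motion; each vibration holds zero-point energy even at absolute zero, and the product side carries less of that energy.

For the 8,144 computed steps of whatever class in which one molecule becomes two, the largest with 24 non-hydrogen atoms, the median correction is -3.8 kcal/mol, four in five from -5.0 kcal/mol to -2.4 kcal/mol; a step of an unknown class can go by this: take 3.8 kcal/mol off its electronic reaction energy, give or take 1.4 kcal/mol.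

For the 367 steps counted in this class alone the correction has a median of -2.1 kcal/mol and spans -2.4 kcal/mol to -1.6 kcal/mol in four cases of five; this step's own correction lies at the lower end of that range.

For a further step of the class: take 2.1 kcal/mol off its electronic reaction energy to obtain the one with zero-point energy; margin 0.5 kcal/mol, that range's farthest reach from its median; the margins told here describe the correction's spread, not the reaction energy's accuracy.

This step by the coarser rule: -50.8 kcal/mol, against -49.4 kcal/mol from the calculation, a gap of 1.4 kcal/mol, inside that rule's margin of 1.4 kcal/mol.

By the class's median, -47.0 kcal/mol less 2.1 kcal/mol, the estimate for this step is -49.1 kcal/mol: a gap of 0.3 kcal/mol to the computed -49.4 kcal/mol, inside the class's margin of 0.5 kcal/mol; of the two the class's rule lands nearer.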